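Start with the ring of atoms in which the bonds change, and read it off the step itself: `C[C:7]1=[N+:4]([O-:1])CCC1.C[C:9](C=O)=[CH2:6]>>C[C@:7]12CCC[N:4]1[O:1][CH2:6][C@:9]2(C)C=O`. The step drawn here, read from left to right, is a 1,3-dipolar cycloaddition of a nitrone to an alkene.

Go round the ring at the saddle point and you meet five reacting atoms: O1, N4, C7, C9 and C6. What do you see in the left-hand molecule? C7 carries a methyl group and stands in a double bond to N4; N4 bears the positive charge and holds O1, which bears the negative one. And the partner? C9 carries a methyl group and a formyl group and stands in a double bond to the methylene end C6. What has to change? C7-C9 forms and O1-C6 forms, so the two molecules become one. C7-N4 drops to a single bond, and C9-C6 drops to a single bond. The formyl group stays on C9. This saddle point is exo, with the formyl group s-trans to the reacting C9-C6 double bond.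

Where do the structures come from? The saddle point and the minima on both sides were optimised at B3LYP-D3(BJ)/def2-SVP in the gas phase, and every other level you meet here is a single point on those geometries. So what is open? How high is the barrier on these structures? How far does that number differ from level to level? And what of the reaction energy?

Here the level is B3LYP-D3(BJ)/def2-SVP in the gas phase, energies are told in electronic energy and a barrier is measured from the separated molecules, save where something else is named.

Take the shifts before the barriers, beginning with the two single-point levels that keep the functional of the geometry and swap its basis set. From B3LYP-D3(BJ)/def2-SVP to B3LYP-D3(BJ)/6-31G(d)//B3LYP-D3(BJ)/def2-SVP the barrier, counted from the separated molecules, moves by 0.1 kcal/mol: the two values count as about the same; both barriers are in electronic energy in the gas phase. Now take the second of those two. From B3LYP-D3(BJ)/def2-SVP to B3LYP-D3(BJ)/def2-TZVP//B3LYP-D3(BJ)/def2-SVP the barrier, counted from the separated molecules, rises by 5.4 kcal/mol; both barriers are in electronic energy in the gas phase. The last level differs from the one before it in its functional. From B3LYP-D3(BJ)/def2-SVP to M06-2X/def2-TZVP//B3LYP-D3(BJ)/def2-SVP the barrier, counted from the separated molecules, rises by 3.6 kcal/mol; both barriers are in electronic energy in the gas phase.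

Now you want the barriers themselves, in that order. The calculation starts you off with a barrier of 7.7 kcal/mol above the separated molecules, in electronic energy at B3LYP-D3(BJ)/def2-SVP in the gas phase. Next in line is a barrier of 7.8 kcal/mol above the separated molecules, in electronic energy at B3LYP-D3(BJ)/6-31G(d)//B3LYP-D3(BJ)/def2-SVP in the gas phase. Then comes a barrier of 13.1 kcal/mol above the separated molecules, in electronic energy at B3LYP-D3(BJ)/def2-TZVP//B3LYP-D3(BJ)/def2-SVP in the gas phase. The last entry is a barrier of 11.3 kcal/mol above the separated molecules, in electronic energy at M06-2X/def2-TZVP//B3LYP-D3(BJ)/def2-SVP in the gas phase.

What about the two ends of the step, product against reactants? Keep the levels in the order you have used so far. The calculation opens here with a reaction energy of -16.3 kcal/mol between the separate, relaxed molecules of the two sides, in electronic energy at B3LYP-D3(BJ)/def2-SVP in the gas phase. Next you have a reaction energy of -17.3 kcal/mol between the separate, relaxed molecules of the two sides, in electronic energy at B3LYP-D3(BJ)/6-31G(d)//B3LYP-D3(BJ)/def2-SVP in the gas phase. Then comes a reaction energy of -8.8 kcal/mol between the separate, relaxed molecules of the two sides, in electronic energy at B3LYP-D3(BJ)/def2-TZVP//B3LYP-D3(BJ)/def2-SVP in the gas phase. You close with a reaction energy of -20.5 kcal/mol between the separate, relaxed molecules of the two sides, in electronic energy at M06-2X/def2-TZVP//B3LYP-D3(BJ)/def2-SVP in the gas phase.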